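When people quote the barrier of a step like this one, which number do they mean?

Start with the structures. In `CC(=O)[C:3](C)=[N+:6]=[N-:8]` the diazo carbon C3 carries a methyl group and an acetyl group. In `[N:5]#[C:1]C1OCCO1` the cyano carbon C1 is bonded to a ring carbon that stands between the two oxygen atoms of a five-membered ring. The step as drawn is `CC(=O)[C:3](C)=[N+:6]=[N-:8].C1COC([C:1]#[N:5])O1>>CC(=O)[C@:3]1(C)[N:6]=[N:8][N:5]=[C:1]1C1OCCO1`. The step drawn here, read from left to right, is a 1,3-dipolar cycloaddition of a diazo compound to a cyano group. C3-C1 and N8-N5 are the two new bonds, C3-N6 drops to a single bond, C1-N5 drops from a triple to a double bond, and a five-membered ring of C3, N6, N8, N5 and C1 closes. How high is the saddle point on the way there? Which kind of energy is being quoted, and from which zero?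

One convention comes first: what follows is electronic energy at ωB97M-V/def2-TZVP on geometries from B3LYP-D3(BJ)/def2-SVP in the gas phase, with each barrier counted from the separated molecules, wherever nothing else is named. The saddle point then stands at a barrier of 19.1 kcal/mol above the separated molecules, in electronic energy at ωB97M-V/def2-TZVP//B3LYP-D3(BJ)/def2-SVP in the gas phase.

Now walk up the ladder of energies, all for that same saddle point. With the zero-point term included, the calculation has a barrier of 20.3 kcal/mol above the separated molecules, in electronic energy with zero-point energy at ωB97M-V/def2-TZVP//B3LYP-D3(BJ)/def2-SVP in the gas phase. The next rung is a barrier of 19.6 kcal/mol above the separated molecules, in enthalpy at ωB97M-V/def2-TZVP//B3LYP-D3(BJ)/def2-SVP in the gas phase.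

The free energy of activation is the difference in Gibbs free energy between the transition state and the starting point, the quantity that enters the rate constant in transition state theory.

The ladder continues with a barrier of 34.2 kcal/mol above the separated molecules, in free energy (harmonic, 1 atm) at ωB97M-V/def2-TZVP//B3LYP-D3(BJ)/def2-SVP in the gas phase. A separate treatment of the low modes brings a barrier of 34.5 kcal/mol above the separated molecules, in free energy (low modes after Grimme, 1 atm) at ωB97M-V/def2-TZVP//B3LYP-D3(BJ)/def2-SVP in the gas phase. Moving the standard state gives a barrier of 32.3 kcal/mol above the separated molecules, in free energy (harmonic, 1 M) at ωB97M-V/def2-TZVP//B3LYP-D3(BJ)/def2-SVP in the gas phase, and for the low-mode treatment a barrier of 32.6 kcal/mol above the separated molecules, in free energy (low modes after Grimme, 1 M) at ωB97M-V/def2-TZVP//B3LYP-D3(BJ)/def2-SVP in the gas phase.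

Now the zero itself. A second count of the same saddle point gives a barrier of 26.7 kcal/mol above the complex of the two partners, in electronic energy at ωB97M-V/def2-TZVP//B3LYP-D3(BJ)/def2-SVP in the gas phase. For free energy the same starting point yields a barrier of 28.9 kcal/mol above the complex of the two partners, in free energy (low modes after Grimme, 1 atm) at ωB97M-V/def2-TZVP//B3LYP-D3(BJ)/def2-SVP in the gas phase.

How far apart do the two zeros lie? Counted from the complex of the two partners the barrier in electronic energy at B3LYP-D3(BJ)/def2-SVP in the gas phase is 10.1 kcal/mol higher than counted from the separated molecules. The depth of the complex is no sharp number here: in a double-zeta basis close partners borrow each other's basis functions, and that lowers both the complex and the transition state by a few kcal/mol against the separated molecules.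

Where does the step lead? The path carries a reaction energy that comes to 2.5 kcal/mol between the minima at the two ends of the path, in electronic energy at B3LYP-D3(BJ)/def2-SVP in the gas phase. The same path carries a reaction energy that comes to -3.5 kcal/mol between the minima at the two ends of the path, in electronic energy at ωB97M-V/def2-TZVP//B3LYP-D3(BJ)/def2-SVP in the gas phase.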